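A: In the reactant `[O:8]=[C:9]1[O:10][C:7](c2ccccc2)=[C:4](C2OCCO2)[C:5]1=[O:6]`, C7 carries the phenyl group and C4 carries the dioxolane ring. C5 and C9 are neighbouring carbonyl carbons, with O6 on C5 and O8 on C9, and O10 closes the five-membered ring between C9 and C7.

B: Which bonds have to go, and what is left?

A: Two bonds break, O10-C9 and C9-C5. C9 leaves with O8 as carbon monoxide, `[C-]#[O+]`, and the remaining chain opens to the ketene `[O:6]=[C:5]=[C:4]([C:7](=[O:10])c1ccccc1)C1OCCO1`. In the chain, O10-C7 rises to a double bond, C5-C4 rises to a double bond, and C4-C7 drops to a single bond, while in the carbon monoxide C9-O8 rises to a triple bond.

B: From the structures alone, which of the two breaking bonds would go first?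

A: The forecaster expected C9-C5 to lengthen first because a link between two carbonyl carbons should be weak. The forecaster pictured the electron density left on C5 as shared with O6 and with the double bond between C4 and C7.

B: And C9 would stay attached to O10 meanwhile?

A: The forecaster reasoned that the lone pair of O10 would support C9 for a while. O10-C9 should then release, with O10 drawn into the new ketone at C7.

B: What about the shape and height of the climb?

A: The forecaster expected one stage, a single continuous run to the products with no hidden intermediate. It judged the transition state central because it expected C9 to keep bonding to both partners there. It reasoned that thermal decarbonylations of this kind would need moderate heating, and it guessed a barrier from that.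

B: Then let us walk the path. On what terms?

A: What follows is electronic energy at B3LYP-D3(BJ)/def2-SVP in the gas phase wherever nothing else is named, with each barrier counted from the minimum at the reactant end of the path. Also, by bond order is meant the Wiberg bond order in the IAO basis.

B: Where do the atoms stand near the reactant end?

A: The atoms to watch are those around C9, and at 1% of the stretch of the path in which the bonds change the electronic energy at B3LYP-D3(BJ)/def2-SVP in the gas phase is 6.7 kcal/mol above the minimum at the reactant end of the path, with O10-C9 at 1.45 Å (bond order 0.90), C9-C5 at 1.64 Å (0.83).

B: Where along that stretch is the top of the climb?

A: The transition state lies at 50% of the stretch of the path in which the bonds change.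

B: How high is it?

A: The calculation gives a 32.4 kcal/mol barrier in electronic energy above the minimum at the reactant end of the path at B3LYP-D3(BJ)/def2-SVP in the gas phase. Beside it stands a 31.1 kcal/mol barrier in electronic energy above the minimum at the reactant end of the path at ωB97M-V/def2-TZVP//B3LYP-D3(BJ)/def2-SVP in the gas phase.

B: How does that compare with the forecast figure?

A: On the height, the blind forecast of 33.0 kcal/mol for the barrier in electronic energy above the minimum at the reactant end of the path at B3LYP-D3(BJ)/def2-SVP in the gas phase lies 0.6 kcal/mol over the calculated value and counts as a hit. For the place of the saddle point, the blind forecast that the transition state would be central does not hold: judged by how far the bond changes have come, the transition state is late.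

B: What do the two bonds on C9 look like on the far side of the top?

A: On the descent, at 74% of the stretch of the path in which the bonds change the electronic energy at B3LYP-D3(BJ)/def2-SVP in the gas phase is 30.6 kcal/mol above the minimum at the reactant end of the path, with O10-C9 at 2.31 Å (bond order 0.12), C9-C5 at 2.44 Å (0.12).

B: Do the two bonds change together, or one after the other?

A: Each bond can be placed on the stretch by itself. O10-C9 reaches half of its change at 26% of the stretch of the path in which the bonds change, and C9-C5 reaches half of its change at 40% of that stretch. Concerning the sequence, the blind forecast that C9-C5 would change before O10-C9 along the path has these numbers leaning against it: they put O10-C9 ahead, though not by enough on every measure for a firm call.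

B: And the overall form of the path?

A: The forecast that the path would run in one stage holds: the path runs in one stage.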